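`C[C:9]1(C)O[CH:5]=[N:8][C:6]1=O`

Two methyl groups sit on C9 in the step `C[C:9]1(C)O[CH:5]=[N:8][C:6]1=O>>C[C:9]1(C)O[C@@H:5]1[N:8]=[C:6]=O`, and C9 is also bonded to the ring oxygen and to the carbonyl carbon C6. Steps of two public data sets, computed anew, with the same pattern of forming, breaking and order-changing bonds between the same elements make up its class. The reactant is a five-membered ring made up of C9, the ring oxygen, C5, N8 and C6. C5 carries one hydrogen, is bonded to the ring oxygen, and is joined to N8 by a double bond. N8 carries no hydrogen and has a single bond to C6. C6 carries the carbonyl oxygen outside the ring and closes the ring through its bond to C9. The four reacting atoms are therefore C9, C5, N8 and C6, consecutive around the ring apart from the oxygen that bridges C9 and C5. That oxygen stays bonded to C9 and to C5 on both sides of the arrow, the two methyl groups stay on C9, and the carbonyl oxygen stays on C6. In this step C9 exchanges its partner C6 for C5. The C9-C6 bond breaks and the new C9-C5 bond forms. C6-N8 rises to a double bond, and C5-N8 drops to a single bond. At the saddle point the reacting atoms form a ring of four atoms. New in the product is a three-membered ring of C9, C5 and the oxygen, an epoxide, and C5 now bears an isocyanate group, attached through N8, with C6 as its central carbon. Both barriers are electronic energies in the gas phase, counted from the minimum at the reactant end of the path, on geometries from B3LYP-D3(BJ)/def2-SVP. From M06-2X/def2-TZVP to ωB97M-V/def2-TZVP this step's barrier goes from 84.5 kcal/mol to 86.1 kcal/mol: by +1.6 kcal/mol. Among the 135 steps of its class computed alike the median move is +0.7 kcal/mol; between -1.7 kcal/mol and +2.5 kcal/mol lie eight of ten: this step lies inside that span. For a next step of this class computed alike: add the class's median to the barrier at M06-2X/def2-TZVP and allow for 2.4 kcal/mol: in eight of ten or more of these steps the sum lay that near the barrier at ωB97M-V/def2-TZVP. For this step the sum is 85.2 kcal/mol and the barrier at ωB97M-V/def2-TZVP 86.1 kcal/mol: 0.9 kcal/mol apart, within the allowance; without the median added the miss is 1.6 kcal/mol; this step is one of the 135 steps counted.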